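In `c1cc([C:2]#[N+:6][N-:4][C:3]2=[C:9]([CH3:10])CCC2)ccn1>>c1cc(/[CH:2]=[N:6]/[N:4]=[C:3]2/CCC[C:9]2=[CH2:10])ccn1`, H10-C2 has to be made and H10-C10 has to be broken. The step drawn here, read from left to right, is a [1,6] shift of hydrogen from a methyl group, cis to the dipole on the far carbon of the vinyl group, to the nitrile carbon of an N-vinyl nitrile imine, giving an azine. This shift is one of two rival steps of this nitrile imine, and this calculation does not show it to beat the other, ring closure to a 4H-pyrazole.

The molecule on the left is neutral overall and carries two formal charges: plus on N6 and minus on N4. C2 has a triple bond to N6 and no hydrogen. Its other partner is a pyridine ring, joined through the ring carbon opposite the ring nitrogen. N4 is bonded to C3, a member of a five-membered ring made up of carbon alone, and C3 has a double bond to C9 in that ring. C9 carries the methyl group, which is C10 with H10 and two further hydrogens. The other three ring atoms are methylene groups.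

The molecule on the right has no formal charges. H10 passes from C10 to C2, the two ends of a chain of six atoms: C10, C9, C3, N4, N6, C2. C2 now carries the former H10 beside the pyridine ring, and N6-C2 is drawn as a double bond where the left side has a triple bond. C3-N4 rises to a double bond. C9-C3 drops to a single bond. C10-C9 rises to a double bond, and C10 becomes a methylene end with two hydrogens, outside the ring. N4 and N6 each now have a double bond to carbon, N4 to C3 and N6 to C2.

The geometries come from B3LYP-D3(BJ)/def2-SVP and stay the same at both levels; all energies are electronic energies in the gas phase; a reaction energy is the difference between the reactant and the product, each at its lowest located minimum. The reaction energy of this step is -23.2 kcal/mol at M06-2X/def2-TZVP, -28.3 kcal/mol at ωB97M-V/def2-TZVP, a shift of -5.1 kcal/mol. Among the 99 steps counted for this class, the same change of level shifts the reaction energy by -3.7 kcal/mol in the median, by -5.1 kcal/mol to -2.9 kcal/mol in eight of ten; among those counted, this step lies at the lower end of that span. For a further step in this class, take 3.7 kcal/mol off its reaction energy at M06-2X/def2-TZVP to estimate the one at ωB97M-V/def2-TZVP, with a margin of 1.4 kcal/mol, that span's farthest reach from its median; such a margin covers the move from one level to the other and says nothing of the error left at the second. On this step: -23.2 kcal/mol less 3.7 kcal/mol gives -26.9 kcal/mol; the calculation at ωB97M-V/def2-TZVP has -28.3 kcal/mol; the two values lie 1.4 kcal/mol apart, inside the margin; if the 3.7 kcal/mol is left out, the gap comes to 5.1 kcal/mol.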